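`CC[c:5]1o[cH:7][cH:8][cH:1]1.C=C[CH:4]=[O:3]`

C7-C4 and C5-O3 are the bonds that have to be made in `CC[c:5]1o[cH:7][cH:8][cH:1]1.C=C[CH:4]=[O:3]>>C=C[C@H:4]1[C@@H:7]2O[C@@:5](CC)([CH:1]=[CH:8]2)[O:3]1`, and no bond has to be broken outright.

The step drawn here, read from left to right, is a hetero-Diels-Alder reaction of a diene with a heterodienophile.

What stands on the left? The diene is `CC[c:5]1o[cH:7][cH:8][cH:1]1`, a furan ring whose carbons C5 and C7 flank the ring oxygen. The heterodienophile is `C=C[CH:4]=[O:3]`, acrolein, whose carbonyl group joins C4 to O3.

What stands on the right? Both molecules have become the single bicyclic adduct `C=C[C@H:4]1[C@@H:7]2O[C@@:5](CC)([CH:1]=[CH:8]2)[O:3]1`. A six-membered ring runs through C7, C4, O3, C5, C1 and C8, and the furan oxygen spans C5 and C7 as a one-atom bridge.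

Which partners do the new bonds join? C7-C4 forms between a ring carbon of the furan and the carbonyl carbon. C5-O3 forms between the other ring carbon next to the furan oxygen and the carbonyl oxygen.

Which bonds change without being lost? C4-O3 drops to a single bond. C7-C8 and C1-C5 each drop to a single bond, and C8-C1 rises to a double bond.

What sits at the reacting atoms? C5 carries an ethyl group and C7 a hydrogen. C4 carries a hydrogen and a vinyl group, and O3 carries no substituent. In the adduct as drawn, C4, C5 and C7 are stereocentres.

In this class two molecules become one; each reaction energy is the difference between the separate, relaxed molecules of the two sides: what the product side has, less what the reactant side has; a single level serves throughout, B3LYP-D3(BJ)/def2-SVP in the gas phase, for geometries and harmonic frequencies too; 298.15 K, every species an ideal gas at 1 atm.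

For this step the calculation gives a reaction energy of 7.0 kcal/mol in electronic energy and of 24.2 kcal/mol in free energy: its correction is +17.2 kcal/mol.

+15.1 kcal/mol is the entropy term by itself: two freely moving molecules have become one, which trades translation and rotation for vibration; beside the entropy term stands +2.1 kcal/mol of zero-point energy and thermal enthalpy.

For the 22,021 computed steps of whatever class in which two molecules become one, the largest with 28 non-hydrogen atoms, the median of the corrections is +18.1 kcal/mol and four in five fall between +16.1 kcal/mol and +19.7 kcal/mol; without a class to go by, the estimate is the electronic reaction energy plus 18.1 kcal/mol, give or take 2.0 kcal/mol. That margin comes from the classes counted, most of them cycloadditions, and does not hold for every class: many steps that join two molecules add only about 15 kcal/mol.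

Within the class, over 648 counted steps, the correction has its median at +18.7 kcal/mol; +17.1 kcal/mol to +19.4 kcal/mol holds four of five; the step told here stands inside that range.

The class's rule gives a further step's reaction energy in free energy as its electronic reaction energy plus 18.7 kcal/mol, give or take 1.6 kcal/mol, that range's farthest reach from its median; what the margin covers is the correction's spread, not the error of a reaction energy.

Worked on this step, the rule by the count of molecules gives 25.1 kcal/mol; computed: 24.2 kcal/mol; 0.9 kcal/mol apart, inside the count's margin of 2.0 kcal/mol.

By the class's rule the estimate is 7.0 kcal/mol plus 18.7 kcal/mol, or 25.7 kcal/mol: a gap of 1.5 kcal/mol to the computed 24.2 kcal/mol, inside that rule's margin of 1.6 kcal/mol; on this step the rule by the count of molecules is the closer of the two.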